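`C[C:8]#[CH:3].COc1ccc([S:6][OH:7])cc1>>COc1ccc([S@@:6]([C:8](C)=[CH2:3])=[O:7])cc1`

`C[C:8]#[CH:3].FC(F)(F)c1ccc([S:6][OH:7])cc1>>C[C:8](=[CH2:3])[S@:6](c1ccc(C(F)(F)F)cc1)=[O:7]`

The two reactions shown share their class: either one, taken from left to right as drawn, is a syn addition of a sulfenic acid to an alkyne over five centres, giving the vinyl sulfoxide.

The 4-methoxyphenyl member and the 4-(trifluoromethyl)phenyl member start from the same alkyne, with a methyl group on C8 and a terminal hydrogen on C3. In each, the partner on the left-hand side is an aryl sulfenic acid: S6 is bonded to the benzene ring and to O7, and O7 carries H7. The right-hand side of each holds one molecule, a vinyl sulfoxide with a methylene end at C3. There, S6 carries three groups: the ring, O7 and the alkene carbon C8.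

The bond changes are the same in both members. C3-H7 forms, C8-S6 forms and O7-H7 breaks. C3-C8, a triple bond on the left, is a double bond on the right, and the sulfur-oxygen bond, single on the left, is drawn double on the right.

The one group that is changed is the substituent on the ring carbon para to S6: a methoxy group in the 4-methoxyphenyl member, a trifluoromethyl group in the 4-(trifluoromethyl)phenyl member. It holds that position on both sides of the reaction. It stands on none of the atoms whose bonds change and next to none of them. It sits further off, with the whole benzene ring between it and S6.

Reaction energies are ranked with their signs, the more negative being the lower, and not ranked at 1.0 kcal/mol or less apart; the four reaction energies are computed at B3LYP-D3(BJ)/def2-SVP for the gas phase; neither kind of energy has structures of its own: structures and harmonic frequencies are those of B3LYP-D3(BJ)/def2-SVP; a reaction energy is, for both members, the difference between the separate, relaxed molecules of the two sides, left-hand side subtracted from right-hand side; zero-point correction means adding, for each molecule, the energy that its harmonic vibrations keep at absolute zero.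

The reaction energies in electronic energy are -25.8 kcal/mol (the 4-methoxyphenyl member) and -23.8 kcal/mol (the 4-(trifluoromethyl)phenyl member); the difference comes to 2.0 kcal/mol, and the lower value belongs to the 4-methoxyphenyl member.

For the reaction energy in the zero-point-corrected energy the calculation returns -22.9 kcal/mol for the 4-methoxyphenyl member and -21.0 kcal/mol for the 4-(trifluoromethyl)phenyl member; the two differ by 1.9 kcal/mol, with the 4-methoxyphenyl member the lower.

The 4-(trifluoromethyl)phenyl member's reaction energy less the 4-methoxyphenyl member's equals the energy of an exchange on paper, in which the 4-(trifluoromethyl)phenyl member's reaction runs forwards and the 4-methoxyphenyl member's backwards.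

The 4-methoxyphenyl member's reaction energy shifts by +2.9 kcal/mol between electronic energy and the zero-point-corrected energy; the 4-(trifluoromethyl)phenyl member's shifts by +2.8 kcal/mol; the difference was +2.0 kcal/mol and becomes +1.9 kcal/mol: a change of 0.1 kcal/mol.

The count for this class covers 217 pairs built from 172 reactions: 0.1 kcal/mol is the median size of a difference's change, 2.9 kcal/mol that of a reaction energy's shift; in eight pairs out of ten the change is 0.2 kcal/mol or less; for the 144 pairs that can be ranked in electronic energy, the ranking in the zero-point-corrected energy is the same in 143, reversed in none and too close to call in 1; that count includes this pair.

For one more pair from the class, the difference in the zero-point-corrected energy can be put equal to the one in electronic energy, a rule that is off by 0.2 kcal/mol or less eight times out of ten; the ranking is kept in 143 of 144 ranked pairs; for a single reaction energy the median shift is 2.9 kcal/mol, two times the difference's 0.1 kcal/mol or more; the accuracy of the harmonic treatment is not what these counts test.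

For this pair the rule is off by 0.1 kcal/mol, a miss within the 0.2 kcal/mol that covers eight pairs in ten; the 4-methoxyphenyl member stays the lower member, in electronic energy and in the zero-point-corrected energy.

How often such an estimate holds was counted on some computed cases of the class; for further cases it may hold less often.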